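The forecaster thought of a ketene adding to an aldehyde as soon as it saw these two structures. I read the same drawings for myself, one atom at a time. Partner A is `C[C:7](F)=[C:2]=O`, which bears C2 and C7, and partner B is `COC(=O)OC[CH:4]=[O:8]`, which bears C4 and O8.

I begin with partner A. C7 carries a methyl group and a fluorine, and it is double bonded to C2. C2 in turn is double bonded to its own oxygen. I move on to partner B. C4 is the aldehyde carbon, double bonded to O8, and it bears a methylene group that leads on to a carbonate.

The changes can be read off the drawing. Two bonds form: C7-C4 and C2-O8. C7-C2 drops to a single bond, and C4-O8 drops to a single bond. The product holds a four-membered ring, a lactone.

Now I follow the forecaster's reasoning, step by step. It reasoned that C2 would be strongly electrophilic and would be attacked by O8. It reasoned that C7 would add to C4 as the nucleophilic end. The forecaster expected a concerted but highly asynchronous event, with C2-O8 forming well ahead of C7-C4. It pictured the oxygen lone pair attacking in plane, and it pictured C7-C4 forming orthogonally and lagging.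

Then come the substituents, and I keep them in the forecaster's order. The forecaster argued that the fluorine would make C2 more electrophilic. It thought the methyl group would add some nucleophilicity at C7. It also thought the carbonate side chain would make C4 somewhat more electrophilic and would slightly weaken O8 as a donor. The forecaster concluded that these effects would roughly balance. The barrier should then be typical of an uncatalysed addition of this kind.

That leaves the saddle point. The forecaster expected C2-O8 to be substantially formed there and C7-C4 to be still long. It judged that one bond well along, the other barely begun and an appreciably exothermic closure would place the transition state centrally overall.

Now the calculation, and I take one item at a time. I start with the shape of the path. The path has a single stage. The saddle point has a single imaginary frequency of 421i cm-1. Of the stretching of the two forming bonds in the imaginary mode, C2-O8 makes up 81%.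

Next I go to the distances. The optimised structure has a C7-C4 distance of 2.44 Å at the transition state. The forecast of 2.30 Å for C7-C4 was 0.14 Å too short, which counts as a hit. I turn to the other forming bond, which comes in with a C2-O8 distance of 1.79 Å. The forecast of 1.72 Å for C2-O8 was 0.07 Å too short, which counts as a hit. For scale, I note that the closed ring has a C7-C4 distance of 1.55 Å at the product end of the path and a C2-O8 distance of 1.37 Å.

Now I need energies. Energies are given in electronic energy at ωB97M-V/def2-TZVP//B3LYP-D3(BJ)/def2-SVP in the gas phase, unless something else is named, and a barrier is counted from the separated molecules. One computed figure is a 12.7 kcal/mol barrier in electronic energy above the separated molecules at B3LYP-D3(BJ)/def2-SVP in the gas phase. The figure for the question at hand is an 18.2 kcal/mol barrier in electronic energy above the separated molecules at ωB97M-V/def2-TZVP//B3LYP-D3(BJ)/def2-SVP in the gas phase. The blind forecast of 25.0 kcal/mol for the barrier in electronic energy above the separated molecules at ωB97M-V/def2-TZVP//B3LYP-D3(BJ)/def2-SVP in the gas phase was 6.8 kcal/mol too high.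

What does it cost to bend the two molecules into place? The electronic distortion energy of partner A at B3LYP-D3(BJ)/def2-SVP in the gas phase, 18.1 kcal/mol, is larger than that of partner B, 5.4 kcal/mol. Between them the calculation places an electronic interaction energy of -10.9 kcal/mol between the two distorted partners at the transition state at B3LYP-D3(BJ)/def2-SVP in the gas phase. I also want the whole reaction, from the two molecules to the ring. Here the calculation has a reaction energy of -47.4 kcal/mol in electronic energy between the separate, relaxed molecules of the two sides at ωB97M-V/def2-TZVP//B3LYP-D3(BJ)/def2-SVP in the gas phase.

One question remains: how far have the bonds come at the saddle point? Bond orders are Wiberg bond orders in the IAO basis and charges are IAO charges, at B3LYP-D3(BJ)/def2-SVP. The bond order of C2-O8 at the transition state, 0.42, is larger than that of C7-C4, 0.23. The remaining two bonds stand with a bond order of 1.36 for C7-C2 at the transition state and a bond order of 1.44 for C4-O8. I check the charge shared between the molecules and find a net charge of -0.01 e on partner A at the transition state and a net charge of 0.01 e on partner B at the transition state. I put each forming bond on its own scale. C7-C4 has made 24% of its change in bond order at the transition state, and C2-O8 has made 40% of its change in bond order. The two forming bonds have made 32% of their change in bond order on average. The blind forecast that the transition state would be central does not hold: the saddle point is early.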